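A: Start from `O=C1C[C@@H:12]2[NH:11][C@:10]12[CH3:3]`, the reactant of the first reaction. It is a bicycle of two fused rings, a cyclobutanone and an aziridine, and the two rings share the bond C10-C12. C10 stands next to the ketone carbon and bears a methyl group, whose carbon is C3, and H3 is one of the three hydrogens on that methyl group. C12 bears one hydrogen and links to the ring methylene group, which in turn links to the ketone carbon. N11 is the aziridine nitrogen, bonded to C10 and C12 and holding one hydrogen of its own. Beside the bicycle stands `C[c:5]1o[cH:6][c:9](N)[cH:1]1`, the reactant of the second reaction. It is a furan, a five-membered ring of one oxygen and four carbons. C5 is bonded to the oxygen and bears the methyl group, and C6, on the other side of the oxygen, bears a hydrogen. C9 is next to C6 and bears the amino group, and C1, with its hydrogen, lies between C9 and C5.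

B: Take the shared bond C10-C12 and the methyl group at C10.

A: The product is `O=C1C[CH-:12][NH2+:11][C:10]1=[CH2:3]`. C10-C12 breaks, and the two rings open into one five-membered ring: C10, N11, C12, the ring methylene group and the ketone carbon. N11 now stands between C10 and C12 in a single ring, with those two carbons no longer bonded to each other.

B: Where does H3 go from the methyl carbon C3?

A: To the nitrogen. C3-H3 breaks and N11-H3 forms, in the same step. C3-C10 rises to a double bond, so the methyl group ends as a methylene group outside the ring. N11 carries two hydrogens and a formal positive charge, and C12, still with its one hydrogen, carries a formal negative charge.

B: The ketone group next to C10 stays in place through all of it.

A: It does, and so does the ring methylene group. At the end there is a five-membered ring where the fused pair stood, a carbon-carbon double bond outside that ring, and opposite formal charges on two neighbouring ring atoms.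

B: Now the furan, with C5 and C6 on either side of the ring oxygen.

A: Its product is `C[C@:5]12O[C@H:6]1[C:9](N)=[CH:1]2`. C5-C6 forms, and that is the one new bond in the drawing. Neither carbon-oxygen bond breaks, so the oxygen now bridges C5 and C6 in a three-membered ring. C5, C1, C9 and C6 make a four-membered carbon ring, and the two rings share C5-C6.

B: The amino group at C9 stays on its carbon while the ring bonds around it change.

A: Right. C9-C1 rises to a double bond, C5-C1 drops to a single bond and C9-C6 drops to a single bond. The methyl group stays on C5, and each hydrogen stays on its atom. At the end there is an epoxide fused to a cyclobutene, with the amino group on the double bond of the four-membered ring.

B: Count the bonds to hydrogen off the drawings, from the methyl groups on.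

A: The bicycle has three on the methyl group, two on the ring methylene group, one on C12 and one on N11: seven. The furan has three on its methyl group, two on the amino group, one on C6 and one on C1: also seven.

B: Read the two reactions side by side, from the ketone oxygen of one to the furan oxygen of the other.

A: Each reaction has five carbons, one nitrogen, one oxygen and seven hydrogens on both sides of the arrow. Each pairs a three-membered ring with a four-membered ring on one side of the arrow: the first reaction at its start, the second reaction at its end. The first reaction opens a fused pair into a five-membered ring, and the second reaction closes a five-membered ring into a fused pair. Nitrogen sits in the ring system of the first reaction's reactant and on an amino group outside the rings in the second reaction; oxygen is a ketone oxygen in the first and a ring atom in the second. The first reaction ends with formal charges on two ring atoms, and the second reaction has neutral structures at both ends. Set side by side, in the first reaction a hydrogen is among the atoms whose bonds form or break, in the second reaction none is; both start from one molecule and end as one; the two are paired because their electronic barriers lie within 5.0 kcal/mol, their heavy atoms within three, they share no molecule and are not of one class.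

B: Both reactants carry a methyl group, one on a ring carbon of the aziridine, the other on a ring carbon of the furan.

A: Each barrier is counted from the minimum at the reactant end of the path; all stand at ωB97M-V/def2-TZVP on geometries from B3LYP-D3(BJ)/def2-SVP in the gas phase. Temperature 298.15 K; zero-point and thermal terms from a frequency calculation at B3LYP-D3(BJ)/def2-SVP. The barrier of the first reaction, kind by kind, in kcal/mol: 90.6 (electronic energy), 86.0 (with zero-point energy), 86.0 (enthalpy), 86.1 (free energy, harmonic, 1 atm), 86.1 (free energy, low modes after Grimme, 1 M). From electronic energy to free energy, the second reaction's barrier in kcal/mol reads 90.2 (electronic energy), 87.0 (zero-point energy added), 87.1 (enthalpy), 86.7 (free energy, harmonic, 1 atm), 86.9 (free energy, low modes after Grimme, 1 M).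

B: The ketone oxygen of the first reaction and the ring oxygen of the second reaction keep their bonds from start to end.

A: From 1 atm to 1 M neither free-energy barrier moves: in each reaction one species becomes one saddle point. The low modes' treatment after Grimme moves the first reaction's barrier by 0.0 and the second's by +0.2 kcal/mol in the last step, apart from the standard state. In electronic energy and in free energy (low modes after Grimme, 1 M) alike the two barriers lie within 1.0 kcal/mol of each other. Step by step, the first reaction's barrier less the second's changes by -1.4 with zero-point energy, by -0.1 on the way to enthalpy, by +0.5 on the way to free energy and by -0.2 kcal/mol in the last step: together -1.2 kcal/mol, from +0.4 kcal/mol in electronic energy to -0.8 kcal/mol in free energy (low modes after Grimme, 1 M); a plus raises the first reaction's barrier against the second's. The largest of the four parts is that of zero-point energy; that step leads in 74 of every 100 pairs of this kind (a hydrogen at the changing bonds in one reaction alone; both from one molecule to one) drawn as this one is, computed alike, in which one step leads at all. Adding zero-point energy moves the first reaction's barrier by -4.6 and the second reaction's by -3.2 kcal/mol: the first reaction's step is the lower by 1.4 kcal/mol.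

B: C3-H3 sits on the methyl group at C10, outside both rings of the reactant as drawn.

A: In the calculation, above 2,500 cm-1 the first reaction has seven modes in the reactant and six at the saddle point, the second seven and seven; in both the first count equals the number of bonds to hydrogen atoms; in the first reaction one bond to hydrogen breaks, C3-H3, and one such mode is missing at the saddle point; in the second reaction none breaks and none is missing. Across the seven bonds to hydrogen in each reactant and everything else, the first reaction's zero-point step has -4.5 from the modes above 2,500 cm-1 and -0.1 kcal/mol from all other modes together, the second's -0.3 and -2.9 kcal/mol: the part of the modes above 2,500 cm-1 is the lower in the first reaction, by 4.2 kcal/mol. For our pair, the methyl group that gives up a hydrogen to the ring nitrogen beside the furan that closes into two rings, as in 79 of 100 pairs of this kind, the reaction with a hydrogen among the atoms whose bonds form or break has the lower zero-point step; this share is counted over all pairs of the kind, and asks only which zero-point step is the lower. The modes above 2,500 cm-1 are the stretches of the bonds to hydrogen; in the first reaction the hydrogen whose bond breaks has no such stretch at the saddle point, and that stretch's zero-point energy comes off the barrier; the modes above 2,500 cm-1 put 4.2 kcal/mol between the two zero-point steps, and all other modes together take back 2.8 kcal/mol of it.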